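Nothing beyond the drawing is taken on trust yet: `FC(F)(F)C(F)(F)[C:7](/[CH:1]=[CH:2]/CCC[CH:3]=[CH2:8])=[CH2:5]>>FC(F)(F)C(F)(F)[C:7]1=[CH:1][C@H:2]2CCC[C@@H:3]2[CH2:8][CH2:5]1`. C7 carries the pentafluoroethyl group and, through a double bond, the methylene end C5. On its other side C7 is joined to C1, and C1 is double-bonded to C2. So four carbons in a row, C5, C7, C1 and C2, hold two double bonds. C2 carries a chain of three methylene groups, and that chain ends at C3, which is double-bonded to the methylene end C8.

What has to change to reach the right-hand side? C2-C3 forms and C5-C8 forms, and these two new bonds close a six-membered ring of C1, C2, C3, C8, C5 and C7. The three methylene groups, with C2 and C3, make a five-membered ring that shares C2-C3 with it. C1-C7 rises to a double bond, while C2-C1, C7-C5 and C3-C8 each drop to a single bond. The step drawn here, read from left to right, is an intramolecular Diels-Alder reaction.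

The drawing says nothing of energy. What stands behind a barrier quoted for this step? The saddle point, of the trans shape, and the minima on both sides were optimised at B3LYP-D3(BJ)/def2-SVP; the other two levels are single points on those structures. How high is the barrier at the level of the geometry? What do the other levels give for this same saddle point? How far do their numbers stand from the first one?

The level is B3LYP-D3(BJ)/def2-SVP in the gas phase and the energies are given in electronic energy, unless something else is named; a barrier is counted from the reactant at its lowest located minimum. For this step the calculation arrives at a 17.7 kcal/mol barrier in electronic energy above the reactant at its lowest located minimum at B3LYP-D3(BJ)/def2-SVP in the gas phase. One number at one level leaves the second question open. A single point on the same structures yields a 24.0 kcal/mol barrier in electronic energy above the reactant at its lowest located minimum at B3LYP/6-31G(d)//B3LYP-D3(BJ)/def2-SVP in the gas phase. What does the third level make of them? That single point returns a 17.4 kcal/mol barrier in electronic energy above the reactant at its lowest located minimum at PBE0-D3(BJ)/def2-TZVP//B3LYP-D3(BJ)/def2-SVP in the gas phase.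

And what separates the open chain from the fused rings? The calculation has a -36.5 kcal/mol reaction energy in electronic energy between the separate, relaxed molecules of the two sides at B3LYP-D3(BJ)/def2-SVP in the gas phase. The second level brings a -32.5 kcal/mol reaction energy in electronic energy between the separate, relaxed molecules of the two sides at B3LYP/6-31G(d)//B3LYP-D3(BJ)/def2-SVP in the gas phase. The third comes out with a -42.8 kcal/mol reaction energy in electronic energy between the separate, relaxed molecules of the two sides at PBE0-D3(BJ)/def2-TZVP//B3LYP-D3(BJ)/def2-SVP in the gas phase.

How far apart, then, do the barriers stand, taken in the same order? Set against B3LYP-D3(BJ)/def2-SVP, B3LYP/6-31G(d)//B3LYP-D3(BJ)/def2-SVP raises the barrier, counted from the reactant at its lowest located minimum, by 6.3 kcal/mol, both in electronic energy in the gas phase. For the third level, set against B3LYP-D3(BJ)/def2-SVP, PBE0-D3(BJ)/def2-TZVP//B3LYP-D3(BJ)/def2-SVP moves the barrier, counted from the reactant at its lowest located minimum, by 0.2 kcal/mol, which counts as about the same, both in electronic energy in the gas phase.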